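I begin with what the forecaster could see. It could see the structures and the bonds that change. It could see no number of the calculation. I put the same drawing in front of me: `CN(C(=O)[CH2:6][Cl:9])c1ccc(Sc2ccccc2)cc1.COC(=O)C[S-:5]>>COC(=O)C[S:5][CH2:6]C(=O)N(C)c1ccc(Sc2ccccc2)cc1.[Cl-:9]`. I read it atom by atom. C6 is a methylene carbon, bonded to Cl9 and to the amide carbonyl carbon. S5 carries the negative charge of the thioglycolate thiolate, and an ester group stands at the far end of that partner. C6-S5 forms. C6-Cl9 breaks. The drawing shows a displacement of chloride from a chloroacetamide by a thiolate.

Now I retell the reasoning. The forecaster pictured S5 attacking C6 from the back as chloride left on the opposite side. It expected the anion to lie well stabilised against the substrate before reaction. It reasoned that part of this stabilisation should be given up at the transition state, which would raise the barrier. The forecaster argued that a soft, polarisable sulfur and a decent leaving group should pull the barrier down. The forecaster thought the amide carbonyl should help as well, by mixing its empty orbital with the breaking bond. It expected the ester group to weaken the thiolate only slightly. The forecaster concluded with one value for the barrier. The forecaster reasoned that a moderate driving force should give a transition state somewhat early to central. It expected C6-S5 to stay well beyond its final length. It expected C6-Cl9 to be clearly stretched. Each length got its own value.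

I turn to the calculation. The energies and geometries were produced by OrbMol v2 (a neural network potential). I fix the terms: counting starts at the partners' complex, with gas-phase electronic energy, if nothing else is said. One term more: bond orders (Wiberg) and charges were computed with GFN2-xTB.

I take the height now. The computation yields a 7.5 kcal/mol barrier. The blind forecast of 10.0 kcal/mol for the barrier came out 2.5 kcal/mol too high. The path was followed from one starting conformer.

Next I look at the two bonds in one picture. The saddle point carries C6-S5 with a bond order of 0.37 in the transition structure, beside C6-Cl9 with a bond order of 0.49.

I go to the lengths, the new bond in front. The product has C6-S5 of length 1.81 Å at the product end. The computed saddle point has C6-S5 of length 2.46 Å at the saddle. The guess of 2.55 Å for C6-S5 ended up 0.09 Å too long.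

That leaves the bond to chlorine. The reactant side has C6-Cl9 at 1.82 Å at the start of the path. The saddle point has C6-Cl9 measuring 2.20 Å in the transition structure. The forecast of 2.25 Å for C6-Cl9 ended up 0.05 Å too long. The potential imitates ωB97M-V/def2-TZVPD.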